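The forecaster thought first of what the two structures lacked: any group that would polarize either of them. A sceptic begins by asking what exactly is on the page. The step is `CC(C)/[CH:3]=[S+:2]/[O-:5].c1cc(C[C:6]#[CH:7])co1>>CC(C)[C@@H:3]1[S:2][O:5][C:6](Cc2ccoc2)=[CH:7]1`. As drawn, from left to right, this step is a 1,3-dipolar cycloaddition of a sulfine (a thiocarbonyl oxide) to an alkyne. Partner A is `CC(C)/[CH:3]=[S+:2]/[O-:5]`, which bears S2, C3 and O5, and partner B is `[CH:7]#[C:6]Cc1ccoc1`, which bears C6 and C7.

What can be read off these drawings? In partner A, S2 stands between C3 and O5, and C3 carries a hydrogen and the isopropyl group. In partner B, C7 is the terminal carbon of the triple bond and bears its hydrogen, while C6 bears the methylene group joined to the furan ring. C3-C7 and O5-C6 form, and these close a ring of five atoms: C3, C7, C6, O5 and S2. C3-S2 drops to a single bond, and C7-C6 ends as a double bond.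

What would somebody expect who has only these drawings? The forecaster reasoned that the alkyne carried only a weak donor with no conjugation to the triple bond. It reasoned that the isopropyl group on C3 was a mild donor as well. The forecaster concluded that the frontier orbital gap would not be small, and it guessed the barrier from that gap. The forecaster judged the sulfine carbon to be the electrophilic end and the oxygen the nucleophilic end. The forecaster reasoned that the occupied orbital of the alkyne had its larger coefficient on C7, so C3-C7 should be the better-matched contact. O5-C6 should then stand at the greater distance, with both contacts still clearly longer than finished bonds. The forecaster pictured two partly formed bonds and an alkyne only starting to rehybridize, and it concluded that the transition state would stand centrally on the path.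

Each of these claims needs its own number, and the first thing to settle is how many stages there are. The path runs in one stage.

How long are the two contacts at the saddle point? The optimised structure has C3-C7 at 2.15 Å at the transition state. The forecast of 2.20 Å for C3-C7 is 0.05 Å longer than the calculated value and counts as a hit. For the carbon-oxygen contact, the calculation has O5-C6 at 2.28 Å. The forecast of 2.48 Å for O5-C6 is 0.20 Å longer than the calculated value. What are these contacts measured against? The product has C3-C7 at 1.51 Å at the product end of the path and O5-C6 at 1.36 Å.

A distance is one measure, and the bond order is another. Here the charges are IAO charges and the bond orders are of Wiberg's kind, in the IAO basis, at B3LYP-D3(BJ)/def2-SVP. How far have the bonds come at the saddle point? The computed structure shows a C3-C7 bond order of 0.37 at the transition state and an O5-C6 bond order of 0.24. The three bonds that lose order stand at a C3-S2 bond order of 1.33, a C7-C6 bond order of 2.49 and an S2-O5 bond order of 1.16. C3-C7 has made 36% of its change in bond order, and O5-C6 has made 23% of its change in bond order. On average the two forming bonds stand at 29% of their change in bond order. The blind forecast that the transition state would be central does not hold: the transition state is early.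

What of the charges on the two ends of partner A? C3 starts with a charge of -0.35 e on C3 at the reactant end of the path and has a charge of -0.26 e on C3 at the transition state. O5 starts with a charge of -0.81 e on O5 at the reactant end of the path and has a charge of -0.74 e on O5 at the transition state.

Energies remain, and their terms have to be fixed beforehand: barriers are counted from the complex of the two partners; unless something else is named they are given in electronic energy, in the gas phase, at ωB97M-V/def2-TZVP//B3LYP-D3(BJ)/def2-SVP. What does it cost to bring the two molecules into the shape of the saddle point, and what is paid back? The 12.6 kcal/mol of electronic energy to distort partner A, the 8.5 kcal/mol of electronic energy to distort partner B and the electronic interaction energy of -11.7 kcal/mol between them add up to the barrier of 9.4 kcal/mol in electronic energy above the separated molecules at B3LYP-D3(BJ)/def2-SVP in the gas phase. Does a surrounding medium matter to that figure? Going from the gas phase to the SMD (solvation model based on density) continuum model of toluene at B3LYP-D3(BJ)/def2-SVP, in electronic energy, raises the barrier, counted from the separated molecules, by 1.6 kcal/mol, and going from the gas phase to the SMD (solvation model based on density) continuum model of acetonitrile at B3LYP-D3(BJ)/def2-SVP, in electronic energy, raises the barrier, counted from the separated molecules, by 2.6 kcal/mol. Where does the path end? The calculation closes it with a reaction energy in electronic energy between the minima at the two ends of the path at ωB97M-V/def2-TZVP//B3LYP-D3(BJ)/def2-SVP in the gas phase that comes to -49.0 kcal/mol.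

One question is left: how high is the pass from the complex? The calculation arrives at a barrier of 27.0 kcal/mol in electronic energy above the complex of the two partners at ωB97M-V/def2-TZVP//B3LYP-D3(BJ)/def2-SVP in the gas phase. The blind forecast of 26.0 kcal/mol for the barrier in electronic energy above the complex of the two partners at ωB97M-V/def2-TZVP//B3LYP-D3(BJ)/def2-SVP in the gas phase lies 1.0 kcal/mol under the calculated value and counts as a hit.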